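A: The drawn step is `COC(OC)[C:1]([C-:8](C#N)[N+:3](C1CC1)=[CH2:6])=[O:2]>>COC(OC)[C:1]1=[C:8](C#N)[N:3](C2CC2)[CH2:6][O:2]1`. In the reactant, C8 carries the formal negative charge and a cyano group. N3, its neighbour, carries the formal positive charge and a cyclopropyl group, and it is doubly bonded to the methylene end C6. C1, also bonded to C8, is a carbonyl carbon with O2 on it and a dimethoxymethyl group.

B: What has to change between the two sides?

A: One bond forms: C6-O2 closes a ring. As drawn, N3-C6 drops to a single bond, C1-O2 drops to a single bond, and C8-C1 rises to a double bond. The step drawn here, read from left to right, is a ring closure of an acyl azomethine ylide to a 4-oxazoline. The ring of the product `COC(OC)C1=C(C#N)N(C2CC2)CO1` has five members.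

B: So O2 stays on C1, C6 stays on N3, and C8 links C1 to N3. The cyano and dimethoxymethyl groups take part in no drawn bond change. Does the path pass through an intermediate, or do the bonds shift in a single sweep?

A: Along the path the bonds change in one stage.

B: How long is the forming bond at the saddle point, compared with the finished ring?

A: The optimised structure has a C6-O2 distance of 2.03 Å at the transition state, against a C6-O2 distance of 1.45 Å at the product end of the path. For the electronic side of the picture, by bond order is meant the Wiberg bond order in the IAO basis, by charge the IAO charge, at B3LYP-D3(BJ)/def2-SVP.

B: Then how far has each bond come? Does the new bond run ahead of the shifts elsewhere in the ring?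

A: The saddle point carries a C6-O2 bond order of 0.37 at the transition state, and C6-O2 stands at 33% of its change in bond order. Elsewhere in the ring, the same structure has an N3-C6 bond order of 1.44, a C1-O2 bond order of 1.46 and a C8-C1 bond order of 1.36.

B: Where does that place it between reactant and product?

A: The saddle point is early.

B: What charge do the two ends of the new bond carry on the way there?

A: The methylene end has a charge of -0.11 e on C6 at the reactant end of the path and a charge of -0.02 e on C6 at the transition state. The oxygen end has a charge of -0.47 e on O2 at the reactant end of the path and a charge of -0.43 e on O2 at the transition state.

B: How high is the climb to that structure, and where does the step end?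

A: Here the level is B3LYP-D3(BJ)/def2-TZVP//B3LYP-D3(BJ)/def2-SVP in the gas phase, energies are told in electronic energy and a barrier is measured from the reactant at its lowest located minimum, save where something else is named. The calculation gives a barrier of 8.6 kcal/mol in electronic energy above the reactant at its lowest located minimum at B3LYP-D3(BJ)/def2-TZVP//B3LYP-D3(BJ)/def2-SVP in the gas phase. The step ends with a reaction energy of -3.9 kcal/mol in electronic energy between the reactant and the product, each at its lowest located minimum at B3LYP-D3(BJ)/def2-TZVP//B3LYP-D3(BJ)/def2-SVP in the gas phase.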